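How high is the barrier to turning the amide group in this molecule? The drawing gives the starting point: `[NH:2]([C@@H]1[CH2:8][N:3]([CH2:5]C1)[C:1]([c:7]1[cH:6]cco1)=[O:4])c1ncnc2ccc(-c3ccc(nc3)OC)cc21`. A methoxypyridine ring sits on a quinazoline, whose amino nitrogen carries H2 and joins a pyrrolidine ring at the carbon bonded to C8. The ring nitrogen N3 is bonded to C5, C8 and C1, and C1 carries O4 and, through C7, a furan ring. The moving part is C1-N3. The step is a rotation about the carbon-nitrogen bond in a tertiary amide. At the outset C5 stands on the side of O4, and at the finish C8 does. Behind both energies and geometries stands a neural network potential named OrbMol v2.

The forecast was made blind: the forecaster had the kind of step, the drawing and a short note on the start, and no number. It reasoned that turning about C1-N3 had to break the donation of the nitrogen lone pair into the carbonyl, and that a pyrrolidine nitrogen, a good donor with C5 and C8 tied back in its ring, favoured a fairly high barrier. Against this it set the electron-rich furan, which competed with N3 for the carbonyl and crowded the planar form a little, and the absence of any surroundings to stabilise a polar amide, and it settled on a barrier lower than for a simple alkyl amide. At the saddle point it pictured N3 pyramidalising and losing conjugation, with the axis lengthening. It judged C5 and C8 almost alike, both being methylenes with the amino-bearing ring carbon just beyond C8, and it allowed that H2 might reach weakly toward O4 when C8 lay on the oxygen side, though the flexible ring and the long distance limited this. Ring puckering and remote dipoles could tip the balance either way, and it committed to a nearly thermoneutral change with the end form slightly higher.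

OrbMol v2 stands in for ωB97M-V with def2-TZVPD. At the outset the torsion angle O4-C1-N3-C5 is about -10°, at the top 59°, at the finish about 155°; at the outset the torsion angle O4-C1-N3-C8 is about -140°, at the top -57°, at the finish about 5°. The measure is gas-phase electronic energy, from the starting form. The path crosses a saddle point 14.4 kcal/mol above the start. A single initial conformer underlies the barrier. The guess for the barrier, 14.5 kcal/mol, lay 0.1 kcal/mol too high. Counted from the start, the final form is 2.7 kcal/mol higher. The profile also holds a return barrier of 11.7 kcal/mol. On the end minus the start the forecaster gave 0.2 kcal/mol, which is 2.5 kcal/mol too low. The atoms around the axis come next. C1-N3 goes from 1.38 Å at the outset to 1.43 Å at the top and to 1.37 Å at the finish. For the axis at the saddle point the guess came to 1.44 Å, 0.01 Å too long. The total of the bond angles around N3 goes from 343° at the outset to about 330° at the top and to 352° at the finish. The distance H2···O4 comes to 2.1 Å at the top, against 2.9 Å at the outset and 3.6 Å at the finish; at the top both groups on N3 lean toward O4, one on each face of the carbonyl plane. A turn about C1-C7 comes with the motion: at the top the tilt about C1-C7, counted from flat, comes to about 0°; it is about 15° at the outset and about 20° at the finish. At the top C1-C7 stands at 1.46 Å; it is 1.48 Å at the outset and 1.48 Å at the finish; C1-O4 keeps the value 1.22 Å from start to end. Only one of the two paths over the top was calculated.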